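`C[C:9]1(/[C:7](=[CH:8]/N)[NH2:6])CC1N`

Of C9-C8 and C9-C7, which is made and which is broken in `C[C:9]1(/[C:7](=[CH:8]/N)[NH2:6])CC1N>>C[C:9]1([CH:8](N)[C-:7]=[NH2+:6])CC1N`?

What changes in this step is this: a carbon-carbon bond forms, a carbon-carbon bond breaks, a carbon-nitrogen single bond becomes a double bond and a carbon-carbon double bond becomes a single bond; the class of this step holds steps that start from one molecule, taken from a public data set and computed anew, that share one pattern of such changes with it. In the steps of one class the same bonds change and the same ones share an atom; the members have at most 10 non-hydrogen atoms.

What is the reactant? It is one molecule built on a three-membered carbon ring. C9 is the ring carbon that bears a methyl group and an open chain. The other two ring members are a methylene carbon and a carbon with an amino group. The open chain is an alkene: C7, bonded to C9, bears the amino nitrogen N6, and C8, double-bonded to C7, bears one hydrogen and a second amino group.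

Which bonds change? C9-C8 forms and C9-C7 breaks. C7-N6 rises to a double bond, and C7-C8 drops to a single bond.

What is new in the product? C8 now bears C9 beside its hydrogen and its amino group. C7 has only C8 and N6 as neighbours and carries a formal negative charge. N6, with its two hydrogens, carries a formal positive charge.

What do the reacting atoms form at the saddle point? C7, C8 and C9 form a three-membered ring there, and N6 lies outside it.

In this class one molecule passes through the saddle point; level, geometries and harmonic frequencies: B3LYP-D3(BJ)/def2-SVP, gas phase; both barriers count from the minimum at the reactant end of the path. No vibration is ever at rest; what all of them keep at absolute zero is the zero-point energy, and its change enters the barrier. For this step the calculation gives 66.9 kcal/mol in electronic energy and 65.2 kcal/mol with zero-point energy: its correction is -1.7 kcal/mol. The class is counted over 110 steps: their median correction is -2.0 kcal/mol, and four in five of them fall between -2.6 kcal/mol and -1.6 kcal/mol; the step told here lies inside that range. With 2.0 kcal/mol taken off, the electronic barrier met the barrier with zero-point energy within 0.6 kcal/mol in at least four of five counted steps; the same serves for a further step of the class. What the median correction gives here, 64.9 kcal/mol, misses the computed 65.2 kcal/mol by 0.3 kcal/mol: inside the margin.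

How often such an estimate holds was counted on some computed cases of the class; for further cases it may hold less often.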